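I take the step as drawn, `O=[C:6]=[CH:1]/[CH:9]=[CH:2]\[CH:8]=[CH2:4]>>O=[C:6]1[CH2:4][CH:8]=[CH:2][CH:9]=[CH:1]1`.

Bonds to make and break, then. C6-C4 forms, and it is the one new bond. Nothing breaks outright. C6-C1 drops to a single bond. C9-C2 drops to a single bond. C8-C4 drops to a single bond. C1-C9 and C2-C8 each rise to a double bond. That accounts for every change along the chain. I check the ends too. C6 carries the oxygen on both sides of the arrow, and the carbon-oxygen double bond stands in both drawings. C4 starts as a methylene end and stays a methylene carbon, now inside the ring. No hydrogen moves. I count the ring of the product: C6, C4, C8, C2, C9, C1, which makes six atoms.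

As drawn, from left to right, this step is a six-electron ring closure of a dienylketene to a cyclohexa-2,4-dienone.

Now the geometry. The saddle point and the minima on both sides were optimised at B3LYP-D3(BJ)/def2-SVP. Every other level is a single point on those geometries. So I have two questions. How high is the saddle point above the open chain? How far does that number differ from level to level? Unless something else is named, an energy here is an electronic energy at B3LYP-D3(BJ)/def2-SVP in the gas phase, and a barrier is counted from the reactant at its lowest located minimum.

I take the shifts before any barrier. I begin with a level of the same name that uses another basis set, and I leave the rest alone. Set against B3LYP-D3(BJ)/def2-SVP, B3LYP-D3(BJ)/6-31G(d)//B3LYP-D3(BJ)/def2-SVP moves the barrier, counted from the reactant at its lowest located minimum, by 0.6 kcal/mol, which counts as about the same, both in electronic energy in the gas phase. The next level keeps that basis set and leaves out the dispersion term. Set against B3LYP-D3(BJ)/def2-SVP, B3LYP/6-31G(d)//B3LYP-D3(BJ)/def2-SVP raises the barrier, counted from the reactant at its lowest located minimum, by 1.5 kcal/mol, both in electronic energy in the gas phase. The third level has a different functional and a different basis set. Set against B3LYP-D3(BJ)/def2-SVP, M06-2X/def2-TZVP//B3LYP-D3(BJ)/def2-SVP raises the barrier, counted from the reactant at its lowest located minimum, by 3.2 kcal/mol, both in electronic energy in the gas phase.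

Now I want the barriers themselves, in that same order, starting from the level of the geometry. The calculation finds a barrier of 11.3 kcal/mol in electronic energy above the reactant at its lowest located minimum at B3LYP-D3(BJ)/def2-SVP in the gas phase. Next on my list stands a barrier of 10.6 kcal/mol in electronic energy above the reactant at its lowest located minimum at B3LYP-D3(BJ)/6-31G(d)//B3LYP-D3(BJ)/def2-SVP in the gas phase. Then I write down a barrier of 12.8 kcal/mol in electronic energy above the reactant at its lowest located minimum at B3LYP/6-31G(d)//B3LYP-D3(BJ)/def2-SVP in the gas phase. The final entry is a barrier of 14.5 kcal/mol in electronic energy above the reactant at its lowest located minimum at M06-2X/def2-TZVP//B3LYP-D3(BJ)/def2-SVP in the gas phase.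

One question remains, and it concerns the two ends of the step. Where does the closed ring lie against the open dienylketene? I keep the same order of levels. The computed value to start from is a reaction energy in electronic energy between the separate, relaxed molecules of the two sides at B3LYP-D3(BJ)/def2-SVP in the gas phase that comes to -24.8 kcal/mol. I set down beside it a reaction energy in electronic energy between the separate, relaxed molecules of the two sides at B3LYP-D3(BJ)/6-31G(d)//B3LYP-D3(BJ)/def2-SVP in the gas phase that comes to -26.4 kcal/mol. Then comes a reaction energy in electronic energy between the separate, relaxed molecules of the two sides at B3LYP/6-31G(d)//B3LYP-D3(BJ)/def2-SVP in the gas phase that comes to -24.6 kcal/mol. I close the list with a reaction energy in electronic energy between the separate, relaxed molecules of the two sides at M06-2X/def2-TZVP//B3LYP-D3(BJ)/def2-SVP in the gas phase that comes to -23.7 kcal/mol.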